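Question: for the step `[c:1]1c(c(F)cc(Br)c1-n1c(n(c(n1)C)C(F)F)=O)N(C[CH:3]=[CH2:5])C(Nc1ccccc1)=O>>C1[CH:3][CH2:5][c:1]2c(N1C(Nc1ccccc1)=O)c(cc(Br)c2-n1c(=O)n(c(C)n1)C(F)F)F`, how long is the forming bond at the saddle point and how high is the barrier?

C1 is the ring carbon that carries the unpaired electron. One ring neighbour of C1 bears the triazolinone ring, and the other bears the nitrogen that holds the urea group and the allyl group. In that allyl group C3 and C5 are joined by a double bond, and C5 is the terminal methylene carbon. C5-C1 forms, C5-C3 turns into a single bond, and the drawn product has the unpaired electron on C3. This is a six-membered ring closure by an aryl radical onto an allyl group.

The forecaster reasoned that a high-energy in-plane radical orbital and a new sigma bond in place of a pi bond would make the step strongly exothermic. It expected a long forming bond at an early transition state. The forecaster argued that the link through nitrogen would have to bend to bring C5 onto the axis of the radical orbital. It reasoned that this bending should add to the barrier. The forecaster judged that the effects of the substituents around C1 would roughly cancel.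

Now the geometry. The optimised transition state has C5-C1 measuring 2.42 Å in the transition structure, with a C5-C3 distance of 1.34 Å at the saddle. The reactant has a C5-C3 distance of 1.33 Å at the reactant end of the path. The product has C5-C1 of length 1.51 Å at the path's end and C5-C3 measuring 1.49 Å at the path's product end. On C5-C1, the blind guess of 2.34 Å for C5-C1 at the saddle point turned out 0.08 Å too short.

Next comes the energy of the step. The zero is the starting minimum, in gas-phase electronic energy. Behind energies and geometries stands OrbMol v2, a neural network potential. The calculation puts the step at a barrier of 1.1 kcal/mol. The blind forecast of 7.0 kcal/mol for the barrier turned out 5.9 kcal/mol too high. For the overall energy change, the computed value is a -42.3 kcal/mol reaction energy, from one end of the path to the other. The path started from a single starting conformer. The potential was fitted to ωB97M-V in def2-TZVPD.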